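A: The forecaster's first thought went to the two ends of this chain: `Clc1ccccc1/[N:6]=[CH:9]/[CH:4]=[N+:1]=[N-:5]>>Clc1ccccc1-[n:6]1[n:5][n:1][cH:4][cH:9]1`.

B: What is the step?

A: The step drawn here, read from left to right, is a ring closure of an alpha-diazoimine to a 1,2,3-triazole.

B: Read the atoms for me.

A: N6 is the imine nitrogen, and it carries the aryl ring with its ortho chlorine. C9 is the imine carbon, joined to C4. C4 bears the diazo group, whose central nitrogen N1 has the positive formal charge and whose end nitrogen N5 has the negative one. The new bond is N6-N5. The drawn product has a five-membered ring, closed through N6, N5, N1, C4 and C9.

B: Where did the forecaster place the cost of that closure?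

A: It reasoned that the main cost would be bending the diazo unit and twisting the chain. The forecaster thought these motions would bring N5 within reach of N6.

B: And the aryl group?

A: The forecaster judged that the ortho chlorine would nudge the barrier upward by a small amount. It assumed the character of the barrier would stay unchanged.

B: What about the forming bond?

A: The forecaster expected N6-N5 to be long at the transition state. It reasoned that the pi system would still be extended and the new sigma bond weak.

B: Where along the path did it place that transition state?

A: The forecaster reasoned that the product should be far more stable than the reactant. It concluded that the transition state would resemble the reactant and come early.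

B: Now the calculation. On what footing do its energies stand?

A: Barriers are counted from the reactant at its lowest located minimum; unless something else is named they are given in free energy (harmonic, 1 M), in the gas phase, at ωB97M-V/def2-TZVP//B3LYP-D3(BJ)/def2-SVP.

B: How high is the climb?

A: The calculation gives a 10.2 kcal/mol barrier in free energy (harmonic, 1 M) above the reactant at its lowest located minimum at ωB97M-V/def2-TZVP//B3LYP-D3(BJ)/def2-SVP in the gas phase. The blind forecast of 22.0 kcal/mol for the barrier in free energy (harmonic, 1 M) above the reactant at its lowest located minimum at ωB97M-V/def2-TZVP//B3LYP-D3(BJ)/def2-SVP in the gas phase lies 11.8 kcal/mol over the calculated value.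

B: And the step as a whole?

A: It carries a reaction energy of -18.1 kcal/mol in free energy (harmonic, 1 M) between the separate, relaxed molecules of the two sides at ωB97M-V/def2-TZVP//B3LYP-D3(BJ)/def2-SVP in the gas phase.

B: Take me to the new bond at the transition state.

A: The optimised structure has N6-N5 measuring 2.29 Å at the transition state. The forecast of 2.00 Å for N6-N5 is 0.29 Å shorter than the calculated value. The closed ring has N6-N5 measuring 1.36 Å at the product end of the path.

B: How do you gauge the electrons along the way?

A: Charges are IAO charges and bond orders are Wiberg bond orders in the IAO basis, at B3LYP-D3(BJ)/def2-SVP.

B: Start with the two atoms of the new bond.

A: The computed charges are -0.31 e on N6 at the reactant end of the path, then -0.26 e on N6 at the transition state. The partner atom shows -0.06 e on N5 at the reactant end of the path, then -0.04 e on N5 at the transition state.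

B: And the bonds at the transition state?

A: The new bond stands at a bond order of 0.30 for N6-N5. Along the chain there is a bond order of 1.64 for N6-C9, with a bond order of 1.24 for C9-C4 and a bond order of 2.24 for N1-N5. N6-N5 has made 20% of its change in bond order.

B: Is there any intermediate stop on the way?

A: Along the path the bonds change in one stage.

B: So where does the saddle point lie on that path?

A: The blind forecast that the transition state would be early holds: the saddle point is early.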